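Start with what is drawn. The diene `[CH2:4]=[CH:2][C:5](=[CH2:7])[Si](C)(C)C` carries a trimethylsilyl group on C5, one of its two inner carbons; the other inner carbon, C2, bears only hydrogen, and the outer carbons C4 and C7 are plain methylene ends. The partner `[CH2:6]=[CH:1][N+](=O)[O-]` has its nitro group on C1, and C6 is an unsubstituted methylene end. In the product `C[Si](C)(C)[C:5]1=[CH:2][CH2:4][CH2:6][C@@H:1]([N+](=O)[O-])[CH2:7]1` the nitro-bearing C1 is joined to C7, the methylene next to the silyl-bearing carbon, and C6 is joined to C4. Two new bonds are made in the step: C4-C6 forms and C7-C1 forms. C2-C5 rises to a double bond, while each of C4-C2, C5-C7 and C6-C1 drops to a single bond. At the saddle point the reacting atoms form a ring of six, and the approach located is the exo one.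

How high is the climb to that saddle point, and how does the number depend on the level that is asked? A word on conventions comes before any energy: barriers are counted from the separated molecules; unless something else is named they are given in electronic energy, in the gas phase, at B3LYP-D3(BJ)/def2-SVP. The saddle point and the minima on both sides were optimised at that level, and every other level is a single point on those geometries.

For the geometry's own level the result is a barrier of 6.8 kcal/mol in electronic energy above the separated molecules at B3LYP-D3(BJ)/def2-SVP in the gas phase. The product side lies at a reaction energy of -52.9 kcal/mol in electronic energy between the separate, relaxed molecules of the two sides at B3LYP-D3(BJ)/def2-SVP in the gas phase.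

What happens with the dispersion term left out? That evaluation yields a barrier of 15.3 kcal/mol in electronic energy above the separated molecules at B3LYP/def2-SVP//B3LYP-D3(BJ)/def2-SVP in the gas phase. Seen from the other side, at B3LYP-D3(BJ)/def2-SVP, in electronic energy, the D3(BJ) dispersion term lowers the barrier, counted from the separated molecules, by 8.5 kcal/mol.

Next, the basis set is exchanged. On the same geometries the outcome is a barrier of 10.3 kcal/mol in electronic energy above the separated molecules at B3LYP-D3(BJ)/def2-TZVP//B3LYP-D3(BJ)/def2-SVP in the gas phase. As for the shift, going from B3LYP-D3(BJ)/def2-SVP to B3LYP-D3(BJ)/def2-TZVP//B3LYP-D3(BJ)/def2-SVP, in electronic energy in the gas phase, raises the barrier, counted from the separated molecules, by 3.5 kcal/mol.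

Now the other hybrid, in the starting basis set. Here the calculation finds a barrier of 5.1 kcal/mol in electronic energy above the separated molecules at PBE0-D3(BJ)/def2-SVP//B3LYP-D3(BJ)/def2-SVP in the gas phase. Against the geometry's own level, going from B3LYP-D3(BJ)/def2-SVP to PBE0-D3(BJ)/def2-SVP//B3LYP-D3(BJ)/def2-SVP, in electronic energy in the gas phase, lowers the barrier, counted from the separated molecules, by 1.8 kcal/mol. With both changes made, going from B3LYP-D3(BJ)/def2-SVP to PBE0-D3(BJ)/def2-TZVP//B3LYP-D3(BJ)/def2-SVP, in electronic energy in the gas phase, moves the barrier, counted from the separated molecules, by 0.8 kcal/mol, which counts as about the same.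

One level remains, and there going from B3LYP-D3(BJ)/def2-SVP to ωB97M-V/def2-TZVP//B3LYP-D3(BJ)/def2-SVP, in electronic energy in the gas phase, raises the barrier, counted from the separated molecules, by 7.3 kcal/mol.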